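I start with what stays the same in both reactions. The alkyne `C#Cc1ccccn1` is the partner each time, and the other molecule keeps the same six-membered lactone ring. I write out the chloro reaction: `O=c1o[cH:7][cH:5][cH:9][c:8]1Cl.c1ccc([C:3]#[CH:2])nc1>>O=C1O[C@H:7]2[CH:5]=[CH:9][C@:8]1(Cl)[C:3](c1ccccn1)=[CH:2]2`.

I read the atoms off that drawing. C2 is the alkyne carbon that carries hydrogen, and C3 is the alkyne carbon that carries the pyridine ring. C7 sits next to the ring oxygen. C8 sits next to the carbonyl carbon and carries the chlorine. Two bonds form, C8-C3 and C7-C2. In the ring, C8-C9 drops to a single bond, C5-C7 drops to a single bond, and C9-C5 rises to a double bond. The triple bond C3-C2 ends up as a double bond.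

Now the one change. The trifluoromethyl group replaces the chlorine, and the lactone becomes `O=c1o[cH:7][cH:5][cH:9][c:8]1C(F)(F)F`. The varied group stands directly on C8, an atom that gains a bond.

That leaves me with open questions. What happens to the barrier? How far has each new bond come? How evenly do the two bonds change? What charge sits on the atoms of the bond at the changed carbon? Where does the step end?

I begin with the energy. Barriers are counted from the separated molecules; unless something else is named they are given in electronic energy, in the gas phase, at ωB97M-V/def2-TZVP//B3LYP-D3(BJ)/def2-SVP. Going from the chloro member to the trifluoromethyl member raises the barrier in electronic energy above the separated molecules at ωB97M-V/def2-TZVP//B3LYP-D3(BJ)/def2-SVP in the gas phase by 3.2 kcal/mol, from 19.5 kcal/mol to 22.7 kcal/mol.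

Now I go to the transition states, one member at a time. The bond orders are of Wiberg's kind, in the IAO basis and the charges are IAO charges, at B3LYP-D3(BJ)/def2-SVP. I start with C8-C3, the new bond at the carbon that carries the group, and I set it beside C7-C2. C7-C2 is further along than C8-C3 at the transition state of the chloro member. I put the same question to the other member, and at the transition state of the trifluoromethyl member, C8-C3 is less advanced than C7-C2.

How evenly do the two bonds change? The synchronicity at the transition state of the trifluoromethyl member, 0.43, is smaller than that at the transition state of the chloro member, 0.50.

Next I look at the two atoms of the bond at the changed carbon. The charge on C8 at the transition state of the trifluoromethyl member, -0.14 e, is more negative than that at the transition state of the chloro member, -0.09 e. The charge on C3 at the transition state of the trifluoromethyl member, 0.05 e, is more positive than that at the transition state of the chloro member, 0.02 e.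

I check the remaining quantities at the saddle points. The two members are about the same in the mean share of their change in bond order that the two forming bonds have made, the charge on C7 and the charge on C2, all at the transition state.

Where on the path do these saddle points lie? The transition state is early in both members.

Where does the step end? The reaction energy in electronic energy between the separate, relaxed molecules of the two sides at ωB97M-V/def2-TZVP//B3LYP-D3(BJ)/def2-SVP in the gas phase for the chloro member, -38.2 kcal/mol, and that for the trifluoromethyl member, -37.7 kcal/mol, are about the same.

I come back to the barriers once again, now at the level of the geometries. The barrier in electronic energy above the separated molecules at B3LYP-D3(BJ)/def2-SVP in the gas phase for the chloro member, 12.3 kcal/mol, is lower than that for the trifluoromethyl member, 14.2 kcal/mol.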